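Let us look at what is on the board: `C[C:5]#[N+:8][S-:4].c1coc([C:7]2=[CH:1]CCC2)n1>>C[C:5]1=[N:8][S:4][C@@H:1]2CCC[C@:7]12c1ncco1`. C5 carries a methyl group and is bonded to N8, which bears the positive formal charge, and S4, bonded to N8, bears the negative one. On the other partner, C7 carries an oxazole ring, attached through the ring carbon that lies between oxygen and nitrogen. C7 also belongs to a five-membered carbocycle, where it is doubly bonded to C1, and C1 has one hydrogen. Two bonds form: C5-C7 is one new bond and S4-C1 is the other. C7-C1 drops to a single bond, and C5-N8 is drawn triple on the left and double on the right.

As drawn, from left to right, this step is a 1,3-dipolar cycloaddition of a nitrile sulfide to an alkene.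

We have the saddle point and the minima on both sides optimised at B3LYP-D3(BJ)/def2-SVP, and every other level we bring in is a single point on those geometries. What does each of those levels do to the barrier? How high is the barrier at each of them?

What follows is electronic energy at B3LYP-D3(BJ)/def2-SVP in the gas phase wherever nothing else is named, with each barrier counted from the separated molecules.

We begin with the level that keeps the functional and changes the basis set: going from B3LYP-D3(BJ)/def2-SVP to B3LYP-D3(BJ)/6-31G(d)//B3LYP-D3(BJ)/def2-SVP, in electronic energy in the gas phase, raises the barrier, counted from the separated molecules, by 1.1 kcal/mol. Next we take another functional on that same basis set: going from B3LYP-D3(BJ)/def2-SVP to M06-2X/6-31G(d)//B3LYP-D3(BJ)/def2-SVP, in electronic energy in the gas phase, raises the barrier, counted from the separated molecules, by 4.4 kcal/mol. Then we change functional and basis set at once: going from B3LYP-D3(BJ)/def2-SVP to ωB97M-V/def2-TZVP//B3LYP-D3(BJ)/def2-SVP, in electronic energy in the gas phase, raises the barrier, counted from the separated molecules, by 4.4 kcal/mol.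

Now, what are the barriers themselves? On the geometries optimised at B3LYP-D3(BJ)/def2-SVP, the saddle point's and those of the minima on both sides, the barrier in electronic energy above the separated molecules in the gas phase comes to 2.3 kcal/mol at B3LYP-D3(BJ)/def2-SVP, 3.3 kcal/mol at B3LYP-D3(BJ)/6-31G(d), 6.7 kcal/mol at M06-2X/6-31G(d) and 6.6 kcal/mol at ωB97M-V/def2-TZVP.

What does the reaction energy come to at each of these levels? We start with a reaction energy of -39.9 kcal/mol in electronic energy between the separate, relaxed molecules of the two sides at B3LYP-D3(BJ)/def2-SVP in the gas phase. Beside it stands a reaction energy of -40.1 kcal/mol in electronic energy between the separate, relaxed molecules of the two sides at B3LYP-D3(BJ)/6-31G(d)//B3LYP-D3(BJ)/def2-SVP in the gas phase. Then comes a reaction energy of -44.6 kcal/mol in electronic energy between the separate, relaxed molecules of the two sides at M06-2X/6-31G(d)//B3LYP-D3(BJ)/def2-SVP in the gas phase. Finally, the calculation gives a reaction energy of -48.2 kcal/mol in electronic energy between the separate, relaxed molecules of the two sides at ωB97M-V/def2-TZVP//B3LYP-D3(BJ)/def2-SVP in the gas phase.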